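How high is the barrier of this step, counted in each way the calculation allows, and where does the step lead? In the azimine `C/[N:2]=[N+:3](\C)[N-:7]C(=O)C(F)(F)F`, N2 carries a methyl group, N3 carries a methyl group and a formal positive charge, and N7 carries a trifluoroacetyl group and a formal negative charge. In the alkyne `c1cncc([C:9]#[CH:8])c1`, C8 bears a hydrogen and C9 bears the pyridine ring. The two molecules give `C[N:2]1[N:3](C)[N:7](C(=O)C(F)(F)F)[CH:8]=[C:9]1c1cccnc1`, a five-membered ring of N2, N3, N7, C8 and C9. N2-C9 forms, N7-C8 forms, N2-N3 drops to a single bond, and C9-C8 drops to a double bond. The step drawn here, read from left to right, is a 1,3-dipolar cycloaddition of an azimine to an alkyne.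

The forecaster reasoned that the trifluoroacetyl group on N7 should temper the reactivity of the dipole. It reasoned that the pyridine ring should activate the alkyne only mildly. The forecaster judged that N2 attacking C9 should be the matched pairing of the two ends. The forecaster expected the barrier to come from the distortion that the partners need. The forecaster reasoned that trading a carbon-carbon pi bond and a nitrogen-nitrogen pi bond for two nitrogen-carbon sigma bonds should release much energy. It thought that the loss of charge separation should help further. The forecaster argued that the adjacent lone pairs of the ring nitrogens should repel somewhat. It reasoned that the trifluoroacetyl group would lose part of its conjugation with N7. The forecaster expected a downhill step reduced by these costs.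

In what follows, barriers are counted from the separated molecules; unless something else is named they are given in electronic energy, in the gas phase, at ωB97M-V/def2-TZVP//B3LYP-D3(BJ)/def2-SVP. The calculation gives a barrier of 11.5 kcal/mol in electronic energy above the separated molecules at ωB97M-V/def2-TZVP//B3LYP-D3(BJ)/def2-SVP in the gas phase. The blind forecast of 17.0 kcal/mol for the barrier in electronic energy above the separated molecules at ωB97M-V/def2-TZVP//B3LYP-D3(BJ)/def2-SVP in the gas phase was 5.5 kcal/mol too high.

Zero-point energy is the vibrational energy that a molecule keeps even in its lowest vibrational state. With that term included, the count stands at a barrier of 12.1 kcal/mol in electronic energy with zero-point energy above the separated molecules at ωB97M-V/def2-TZVP//B3LYP-D3(BJ)/def2-SVP in the gas phase. Enthalpy brings a barrier of 11.8 kcal/mol in enthalpy above the separated molecules at ωB97M-V/def2-TZVP//B3LYP-D3(BJ)/def2-SVP in the gas phase. Free energy in the harmonic treatment comes to a barrier of 25.1 kcal/mol in free energy (harmonic, 1 atm) above the separated molecules at ωB97M-V/def2-TZVP//B3LYP-D3(BJ)/def2-SVP in the gas phase. With the low modes treated apart, the answer is a barrier of 26.3 kcal/mol in free energy (low modes after Grimme, 1 atm) above the separated molecules at ωB97M-V/def2-TZVP//B3LYP-D3(BJ)/def2-SVP in the gas phase. A change of standard state brings a barrier of 23.2 kcal/mol in free energy (harmonic, 1 M) above the separated molecules at ωB97M-V/def2-TZVP//B3LYP-D3(BJ)/def2-SVP in the gas phase and, with the low modes treated apart, a barrier of 24.4 kcal/mol in free energy (low modes after Grimme, 1 M) above the separated molecules at ωB97M-V/def2-TZVP//B3LYP-D3(BJ)/def2-SVP in the gas phase.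

A second count places the computed saddle point at a barrier of 18.2 kcal/mol in electronic energy above the complex of the two partners at ωB97M-V/def2-TZVP//B3LYP-D3(BJ)/def2-SVP in the gas phase. The free-energy count from the same complex comes to a barrier of 19.2 kcal/mol in free energy (low modes after Grimme, 1 M) above the complex of the two partners at ωB97M-V/def2-TZVP//B3LYP-D3(BJ)/def2-SVP in the gas phase.

There remains the end of the step. The path has a reaction energy in electronic energy between the minima at the two ends of the path at ωB97M-V/def2-TZVP//B3LYP-D3(BJ)/def2-SVP in the gas phase that comes to -48.4 kcal/mol. It also has a reaction energy in electronic energy between the minima at the two ends of the path at B3LYP-D3(BJ)/def2-SVP in the gas phase that comes to -48.4 kcal/mol. The step shows a reaction energy in electronic energy between the separate, relaxed molecules of the two sides at ωB97M-V/def2-TZVP//B3LYP-D3(BJ)/def2-SVP in the gas phase that comes to -62.1 kcal/mol. The blind forecast of -42.0 kcal/mol for the reaction energy in electronic energy between the separate, relaxed molecules of the two sides at ωB97M-V/def2-TZVP//B3LYP-D3(BJ)/def2-SVP in the gas phase was 20.1 kcal/mol too high.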